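How far along its path has the saddle point of this step come: `[CH:1]#[N+:5][CH2-:4].C[C:8]1=[CH:6]C1>>C[C@@:8]12C[C@@H:6]1[CH2:4][N:5]=[CH:1]2`?

Two new bonds form here, C1-C8 and C4-C6. No bond breaks in the drawing, and C8-C6 drops to a single bond. Start with the molecule on the left, `[CH:1]#[N+:5][CH2-:4]`. Its three heavy atoms make an open chain: C1, N5, C4. C1 carries one hydrogen and is triply bonded to the central nitrogen, N5 bears a formal positive charge, and C4 is a methylene end with a formal negative charge. Hydrogen is all that the two carbon ends carry. The molecule on the right, `C[C:8]1=[CH:6]C1`, is a three-membered ring of carbon atoms with a double bond between C8 and C6. C8 bears a methyl group, C6 bears one hydrogen, and the third ring atom, a methylene carbon without a label, is bonded to both. The step drawn here, read from left to right, is a 1,3-dipolar cycloaddition of a nitrile ylide to an alkene.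

Now follow the atoms. The two ends of the chain go to the two ends of the double bond: C1 meets C8, the carbon with the methyl group, and C4 meets C6, the carbon with the hydrogen. The drawn product is `C[C@@:8]12C[C@@H:6]1[CH2:4][N:5]=[CH:1]2`. C8, C1, N5, C4 and C6 now make a five-membered ring, and this ring shares the bond between C8 and C6 with the three-membered ring, which stays whole, its methylene carbon still bonded to both. C8 now holds four carbon neighbours: the methyl group, the ring methylene, C6 and C1. C6 holds its hydrogen and three carbon neighbours: C8, the ring methylene and C4. On the other side of the new ring, the carbon-nitrogen triple bond of the left-hand molecule appears as a carbon-nitrogen double bond. C1 keeps its one hydrogen there, and C4 keeps both of its hydrogens as a methylene between N5 and C6. The formal charges on N5 and C4 are gone from the drawing, and the product is neutral as drawn. C8 and C6 are both stereocentres in the product, each drawn with a defined configuration. How far have C1-C8 and C4-C6 come at the saddle point?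

How far a bond has come means the share that it has made of its change in Wiberg bond order between the path's two ends; energies are electronic, at B3LYP-D3(BJ)/def2-SVP, in the gas phase, counted from the complex of the two partners. 7.0 kcal/mol is the barrier, -89.5 kcal/mol the reaction energy. At the saddle point C1-C8 measures 2.49 Å (bond order 0.19) and C4-C6 measures 2.53 Å (bond order 0.19). There the two forming bonds have come 19% of their way on the mean; in its class, 166 steps computed alike, the median is 23% and eight of ten lie between 17% and 27%: this step lies inside that span. Halved at the median of their reaction energies, -61.9 kcal/mol, these steps show a median of 22% at the saddle points of the more downhill half and of 24% in the other half: in this class the bonds have come less far at the saddle points of the more downhill steps; this step is of the more downhill half. Three classes, computed alike and ordered by their median reaction energies, each with that median and, behind it, the median of how far the bonds have come at its saddle points: this step's class, 166 steps: -61.9 kcal/mol, 23%; a 1,3-dipolar cycloaddition of a diazo compound to an alkene, 657 steps: -23.3 kcal/mol, 34%; a loss of carbon monoxide from a pyrrole-2,3-dione to an imidoylketene, 49 steps: +39.7 kcal/mol, 75%. Eight of ten or more of the steps of this step's class keep within 6 points of its median; allow for as much on a next step of the class; less far the more downhill that next step is. For steps of this kind the more reliable ωB97M-V/def2-TZVP puts the reaction energy about 8 kcal/mol lower than B3LYP-D3(BJ)/def2-SVP does, which would make it about -98 kcal/mol for this step. At ωB97M-V/def2-TZVP the median reaction energy for this step's class would be about -70 kcal/mol in place of -61.9 kcal/mol. At ωB97M-V/def2-TZVP the median reaction energy for the 1,3-dipolar cycloaddition of a diazo compound to an alkene would be about -31 kcal/mol in place of -23.3 kcal/mol. At ωB97M-V/def2-TZVP the median reaction energy for the loss of carbon monoxide from a pyrrole-2,3-dione to an imidoylketene would be about +31 kcal/mol in place of +39.7 kcal/mol.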